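The groups on and next to the reacting atoms can be read straight from the drawn reaction, `O=[C:4]1[CH2:7]/[C:3](=C/Cc2ccccc2)[O:2]1>>O=[C:4]=[O:2].C(Cc1ccccc1)=[C:3]=[CH2:7]`. As drawn, from left to right, this step is a loss of carbon dioxide from a 4-alkylidene beta-lactone to an allene. The reactant `O=[C:4]1[CH2:7]/[C:3](=C/Cc2ccccc2)[O:2]1` is a four-membered ring made of C4, C7, C3 and O2. C4 is the carbonyl carbon of the lactone: it carries an oxygen outside the ring by a double bond, and a single bond each to O2 and to C7. C7 is a ring methylene group between C4 and C3. C3 holds O2 and C7 in the ring and has a double bond outside it to a carbon that bears one hydrogen and a benzyl group. Two bonds break, C7-C4 and O2-C3, and the ring opens into two molecules. C7-C3 rises to a double bond. The allene `[CH2:7]=[C:3]=CCc1ccccc1` has C3 between C7, its methylene end, and the carbon bearing the benzyl group. C4-O2 rises to a double bond. C4 and its two oxygens make up `O=C=O`. A barrier is counted from the reactant at its lowest located minimum; every structure stays as optimised in the gas phase; a solvent model changes the energy alone; the barriers told here are electronic energies, all at B3LYP-D3(BJ)/def2-SVP. For this step the calculation gives a barrier of 44.3 kcal/mol in the gas phase and of 42.8 kcal/mol in a conductor-like polarizable continuum model of toluene; that makes a shift of -1.5 kcal/mol. In the class as counted, 60 steps, the median of the shifts is -1.1 kcal/mol, and -1.9 kcal/mol to -0.2 kcal/mol is the span of eight in ten; this step belongs to those counted and lies within that span. Should a further step of the class come up, the class's rule gives that step's barrier in the conductor-like model of toluene as the one in the gas phase less 1.1 kcal/mol; the margin on that is 0.9 kcal/mol, the span's greatest distance from the median; what the margin covers is the shift's spread among the counted steps, not a model's error; more than half of the median shift is margin here (0.9 kcal/mol of 1.1 kcal/mol): the direction carries to a further step, the size much less so. Carried out on this step, the rule gives 44.3 kcal/mol less 1.1 kcal/mol, that is 43.2 kcal/mol; the calculation in the conductor-like model of toluene gives 42.8 kcal/mol; the gap, 0.4 kcal/mol, lies inside the margin; had nothing been taken off, 1.5 kcal/mol would lie between the two.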